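In `c1ccc(O[C:4]([O:2][CH2:5][CH:1]=[CH2:6])=[CH2:7])cc1` the carbon C4 carries two oxygens: O2, which leads on to the allyl chain C5, C1, C6, and the oxygen of a phenoxy group. C4 is also doubly bonded to the terminal methylene C7. The drawn product `c1ccc(O[C:4](=[O:2])[CH2:7][CH2:6][CH:1]=[CH2:5])cc1` shows what has to happen. C7-C6 forms and O2-C5 breaks. C4-O2 rises to a double bond, and C5-C1 rises to a double bond. C7-C4 drops to a single bond, as C1-C6 drops to a single bond. The reacting atoms form a ring of six atoms at the transition state, in the chair shape.

From the structures alone, the forecaster reasoned from the parent case that lacks the phenoxy group. It reasoned that the second oxygen on C4 should stabilise the oxygen-bearing side of the transition state, so that the barrier should be lower than in the parent. The forecaster thought that the phenyl ring would temper this donation. For the reaction energy, the forecaster argued that the ester product should be better stabilised than the starting acetal, so the step should release more energy than the parent.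

A convention is needed at this point: barriers are counted from the reactant at its lowest located minimum; unless something else is named they are given in electronic energy, in the gas phase, at ωB97M-V/def2-TZVP//B3LYP-D3(BJ)/def2-SVP. For this saddle point the calculation gives a barrier in electronic energy above the reactant at its lowest located minimum at ωB97M-V/def2-TZVP//B3LYP-D3(BJ)/def2-SVP in the gas phase that comes to 24.6 kcal/mol. On the barrier, the blind forecast of 26.0 kcal/mol for the barrier in electronic energy above the reactant at its lowest located minimum at ωB97M-V/def2-TZVP//B3LYP-D3(BJ)/def2-SVP in the gas phase came out 1.4 kcal/mol too high, which counts as a hit. The energy of the whole step comes next. The blind forecast of -26.0 kcal/mol for the reaction energy in electronic energy between the separate, relaxed molecules of the two sides at ωB97M-V/def2-TZVP//B3LYP-D3(BJ)/def2-SVP in the gas phase came out 7.5 kcal/mol too high.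

The same saddle point can be quoted in other kinds of energy. Zero-point energy is the vibrational energy that a molecule keeps even in its lowest vibrational state. With it included, one obtains a barrier in electronic energy with zero-point energy above the reactant at its lowest located minimum at ωB97M-V/def2-TZVP//B3LYP-D3(BJ)/def2-SVP in the gas phase that comes to 23.6 kcal/mol. As for the enthalpy, going from electronic energy to enthalpy at B3LYP-D3(BJ)/def2-SVP in the gas phase lowers the barrier, counted from the reactant at its lowest located minimum, by 1.5 kcal/mol. The harmonic treatment then yields a barrier in free energy (harmonic, 1 atm) above the reactant at its lowest located minimum at ωB97M-V/def2-TZVP//B3LYP-D3(BJ)/def2-SVP in the gas phase that comes to 24.9 kcal/mol. With the low modes treated differently, the result is a barrier in free energy (low modes after Grimme, 1 atm) above the reactant at its lowest located minimum at ωB97M-V/def2-TZVP//B3LYP-D3(BJ)/def2-SVP in the gas phase that comes to 24.3 kcal/mol. Changing the standard state leaves a barrier in free energy (low modes after Grimme, 1 M) above the reactant at its lowest located minimum at ωB97M-V/def2-TZVP//B3LYP-D3(BJ)/def2-SVP in the gas phase that comes to 24.3 kcal/mol.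

There remains the starting point of the count. Taken from the other available zero, the saddle point has a barrier in electronic energy above the minimum at the reactant end of the path at ωB97M-V/def2-TZVP//B3LYP-D3(BJ)/def2-SVP in the gas phase that comes to 23.5 kcal/mol.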